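In `[H]/N=[CH:6]\[C:2](C)(C)[CH2:1][NH:3]C>>C[C:2](C)=[CH2:1].[H]/N=[CH:6]\[NH:3]C` the bonds at stake are N3-C6, C2-C6, C1-N3 and C2-C1. N3-C6 forms, C2-C6 breaks and C1-N3 breaks, while C2-C1 rises to a double bond. Read off the drawing, the nitrogen N3 carries a methyl group and sits on the methylene carbon C1. Its neighbour C2 bears two methyl groups and the carbon C6 of the carbon-nitrogen double bond. In the products, C1 and C2 are the two ends of the new double bond of `[CH2:1]=[C:2](C)C`, and `[H]/N=[CH:6]\[NH:3]C` has N3 on C6. So N3 changes its carbon partner from C1 to C6, and C2 parts with C6.

The structures of the saddle point and of the minima on both sides were optimised once, at B3LYP-D3(BJ)/def2-SVP in the gas phase. Each other level here is a single point on those structures. At the saddle point the reacting atoms C1, C2, N3 and C6 form a ring of four atoms. A chemist planning this fragmentation wants a height for the step. How high is the barrier? What does each other level make of it, and of the energy between the two ends of the path? How far does each single point stand from the level of the geometry?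

The level is B3LYP-D3(BJ)/def2-SVP in the gas phase and the energies are given in electronic energy, unless something else is named; a barrier is counted from the minimum at the reactant end of the path. For this step the calculation finds a barrier in electronic energy above the minimum at the reactant end of the path at B3LYP-D3(BJ)/def2-SVP in the gas phase that comes to 67.2 kcal/mol. Keeping those structures, the next single point gives a barrier in electronic energy above the minimum at the reactant end of the path at B3LYP/def2-SVP//B3LYP-D3(BJ)/def2-SVP in the gas phase that comes to 66.9 kcal/mol. Changing functional and basis set together on the same structures produces a barrier in electronic energy above the minimum at the reactant end of the path at M06-2X/def2-TZVP//B3LYP-D3(BJ)/def2-SVP in the gas phase that comes to 71.6 kcal/mol.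

Now the two ends of the path. The optimisation itself comes with a reaction energy in electronic energy between the minima at the two ends of the path at B3LYP-D3(BJ)/def2-SVP in the gas phase that comes to 3.4 kcal/mol. The next single point gives a reaction energy in electronic energy between the minima at the two ends of the path at B3LYP/def2-SVP//B3LYP-D3(BJ)/def2-SVP in the gas phase that comes to 0.9 kcal/mol. The remaining one produces a reaction energy in electronic energy between the minima at the two ends of the path at M06-2X/def2-TZVP//B3LYP-D3(BJ)/def2-SVP in the gas phase that comes to 5.4 kcal/mol.

What remains is the distance of each single point from the level of the geometry, for the barrier. For the first single point, in electronic energy in the gas phase, the change from B3LYP-D3(BJ)/def2-SVP to B3LYP/def2-SVP//B3LYP-D3(BJ)/def2-SVP moves the barrier, counted from the minimum at the reactant end of the path, by 0.3 kcal/mol, which counts as about the same. For the second, in electronic energy in the gas phase, the change from B3LYP-D3(BJ)/def2-SVP to M06-2X/def2-TZVP//B3LYP-D3(BJ)/def2-SVP raises the barrier, counted from the minimum at the reactant end of the path, by 4.4 kcal/mol.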